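`F[B-:3](F)([CH2:4][CH:2]=[CH2:6])[N+:8](Cc1ccccc1)=[CH2:5]`

A: Start with the ring of six atoms in which the bonds change: B3, C4, C2, C6, C5 and N8. Here is the reaction as drawn: `F[B-:3](F)([CH2:4][CH:2]=[CH2:6])[N+:8](Cc1ccccc1)=[CH2:5]>>F[B:3](F)[N:8](Cc1ccccc1)[CH2:5][CH2:6][CH:2]=[CH2:4]`

B: Walk me round that ring on the left-hand side.

A: B3 carries two fluorine atoms and is bonded to C4 and to N8. C4 is a methylene carbon joined to C2, and C2 is double bonded to the methylene end C6. C5 is another methylene end, double bonded to N8, and N8 also bears the benzyl group. B3 has the negative formal charge, N8 the positive one. The one gap in the ring lies between C6 and C5.

B: And on the right-hand side?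

A: C5 now carries C6, and C4 has lost B3. The chain ends in a double bond from C2 to C4. B3 stays on N8 with its two fluorine atoms, and both formal charges are gone.

A: As drawn, from left to right, this step is a transfer of the allyl group from boron to the imine carbon within the adduct of an allylborane with an imine, over a ring of six, giving an aminoborane.

B: Which bonds go and which come?

A: C6-C5 forms and C4-B3 breaks. C6-C2 drops to a single bond, C2-C4 rises to a double bond, and N8-C5 drops to a single bond.

B: Let us follow them along the path. What are we counting in?

A: The level is B3LYP-D3(BJ)/def2-SVP in the gas phase, the energies are given in electronic energy and a barrier is counted from the minimum at the reactant end of the path, unless something else is named. By bond order is meant the Wiberg bond order in the IAO basis, by charge the IAO charge.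

B: Take C6-C5 and C4-B3 at the start of the stretch. Where do they stand?

A: At 1% of the stretch of the path in which the bonds change, the electronic energy at B3LYP-D3(BJ)/def2-SVP in the gas phase is 3.9 kcal/mol above the minimum at the reactant end of the path, with C6-C5 at 2.82 Å (bond order 0.06), C4-B3 at 1.67 Å (0.81).

B: How high is the barrier on the way to forming C6-C5?

A: The climb comes out as a barrier of 10.5 kcal/mol at B3LYP-D3(BJ)/def2-SVP in the gas phase, in electronic energy, above the minimum at the reactant end of the path. Beside it stands a barrier of 14.7 kcal/mol at ωB97M-V/def2-TZVP//B3LYP-D3(BJ)/def2-SVP in the gas phase, in electronic energy, above the minimum at the reactant end of the path.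

B: Where does the transition state lie, with C6-C5 and C4-B3 in play?

A: 45% of the stretch of the path in which the bonds change lies before the transition state. Early or late is judged here by the bond orders: on average the two forming and breaking bonds have come 39% of their way at the transition state (early under 40%, late over 60%), which makes it early; the place on the way, in per cent of the stretch, is a second measure. The ring through C6, C5, N8, B3, C4 and C2 is a boat at that saddle point.

B: Do C6-C5 and C4-B3 change together or one after the other?

A: Along the path C6-C5 and C4-B3 change together. The path runs in one stage.

B: And where do C6-C5 and C4-B3 stand at the far side of the stretch?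

A: At 99% of the stretch of the path in which the bonds change, the electronic energy at B3LYP-D3(BJ)/def2-SVP in the gas phase is 16.6 kcal/mol below the minimum at the reactant end of the path, with C6-C5 at 1.59 Å (bond order 0.95), C4-B3 at 2.59 Å (0.05). The path goes on beyond the point at 99% of that stretch: the energy there is still 8.7 kcal/mol above the minimum at the product end of the path. The step has a -25.3 kcal/mol reaction energy at B3LYP-D3(BJ)/def2-SVP in the gas phase, in electronic energy, between the minima at the two ends of the path.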